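Let us start with what is drawn on the board. The azide `CC(C)[N:9]=[N+:8]=[N-:4]` carries an isopropyl group on N9, and N4 is its free end, with N8 between them. The ring partner `C[C:3]1=[CH:7]C1` is a three-membered ring whose double bond joins C3 and C7. C3 bears a methyl group and C7 bears a hydrogen. Two new bonds are needed: N9-C7 forms and N4-C3 forms, while C7-C3 and N9-N8 each drop to a single bond. The reacting atoms close a ring of five at the transition state. In the product `CC(C)N1N=N[C@@]2(C)C[C@@H]12` the small carbon ring stays, fused onto the new one.

What would we say with no computer at hand? The forecaster reasoned that a double bond inside so small a ring is weak and high in energy. It reasoned that turning this double bond into a single one should relieve the ring, and that the addition should therefore be easier than with an ordinary alkene. The forecaster pictured a saddle point reached with only slight bending of the alkene. The isopropyl group was expected to slow matters only weakly. For the reaction energy the forecaster expected the usual gain from trading pi bonds for two sigma bonds, and it thought that the relief of the small ring should come on top.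

Now we need an energy, and a convention for it: barriers are counted from the separated molecules; unless something else is named they are given in electronic energy, in the gas phase, at ωB97M-V/def2-TZVP//B3LYP-D3(BJ)/def2-SVP. For our saddle point we then write down a barrier in electronic energy above the separated molecules at ωB97M-V/def2-TZVP//B3LYP-D3(BJ)/def2-SVP in the gas phase that comes to 15.5 kcal/mol. On that height, the blind forecast of 11.0 kcal/mol for the barrier in electronic energy above the separated molecules at ωB97M-V/def2-TZVP//B3LYP-D3(BJ)/def2-SVP in the gas phase came out 4.5 kcal/mol too low. Across the whole step we have a reaction energy of -54.4 kcal/mol in electronic energy between the separate, relaxed molecules of the two sides at ωB97M-V/def2-TZVP//B3LYP-D3(BJ)/def2-SVP in the gas phase. The blind forecast of -58.0 kcal/mol for the reaction energy in electronic energy between the separate, relaxed molecules of the two sides at ωB97M-V/def2-TZVP//B3LYP-D3(BJ)/def2-SVP in the gas phase came out 3.6 kcal/mol too low.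

The same saddle point carries other numbers as well. Side by side, keeping the structures of the saddle point and of the minima on both sides as B3LYP-D3(BJ)/def2-SVP gave them, the barrier in electronic energy above the separated molecules in the gas phase is 9.9 kcal/mol at B3LYP-D3(BJ)/def2-SVP, 9.9 kcal/mol at PBE0-D3(BJ)/def2-SVP, 13.2 kcal/mol at PBE0-D3(BJ)/def2-TZVP, 15.0 kcal/mol at ωB97X-D/6-311+G(d,p) and 15.5 kcal/mol at ωB97M-V/def2-TZVP. Going through them against the geometry's own level, in electronic energy in the gas phase, the change from B3LYP-D3(BJ)/def2-SVP to PBE0-D3(BJ)/def2-SVP//B3LYP-D3(BJ)/def2-SVP moves the barrier, counted from the separated molecules, by 0.0 kcal/mol, which counts as about the same. Next, in electronic energy in the gas phase, the change from B3LYP-D3(BJ)/def2-SVP to PBE0-D3(BJ)/def2-TZVP//B3LYP-D3(BJ)/def2-SVP raises the barrier, counted from the separated molecules, by 3.4 kcal/mol. And finally, in electronic energy in the gas phase, the change from B3LYP-D3(BJ)/def2-SVP to ωB97X-D/6-311+G(d,p)//B3LYP-D3(BJ)/def2-SVP raises the barrier, counted from the separated molecules, by 5.1 kcal/mol.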